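Look at the chain as it is drawn in `CC(=O)O/[CH:5]=[CH:1]/[CH2:4][CH2:8]/[CH:7]=[CH:2]/C`. C5 carries the oxygen of an acetate group and is doubly bonded to C1. C1 is joined to the methylene C4, C4 to the methylene C8, and C8 to C7. C7 is doubly bonded to C2, and C2 carries a methyl group. What has to happen to reach `CC(=O)O[C@@H:5]([C@@H:2](C)[CH:7]=[CH2:8])[CH:1]=[CH2:4]`? The bond C2-C5 forms between the two ends of the chain. The bond C8-C4 in the middle breaks. C4-C1 rises to a double bond, and so does C7-C8. C1-C5 drops to a single bond, and so does C2-C7. The six reacting atoms form a ring of six at the transition state, and on the path we follow that ring is a boat.

What would you say about this with only the structures in hand? A forecaster was asked just that. The forecaster reasoned that a shift of this kind should run through a single transition state in one stage. It reasoned that the oxygen on C5 should act as a donor, and that the breaking of the middle bond should therefore run slightly ahead of the closing of the new one. The forecaster judged that the six-membered array would be like neither end of the path, so the transition state should be central. For the barrier, the forecaster expected the oxygen donor to take something off the value of an unactivated chair, and it expected the boat shape to add that back.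

Now walk the path with me. Two conventions come before the numbers. For the energies, barriers are counted from the minimum at the reactant end of the path; unless something else is named they are given in electronic energy, in the gas phase, at B3LYP-D3(BJ)/def2-SVP. For the bonds, by bond order is meant the Wiberg bond order in the IAO basis, by charge the IAO charge.

Where do the two sigma bonds stand at the reactant end of the stretch? Keep your eye on the two chain ends and on the two methylenes: at 2% of the stretch of the path in which the bonds change the electronic energy at B3LYP-D3(BJ)/def2-SVP in the gas phase is 17.2 kcal/mol above the minimum at the reactant end of the path, with C2-C5 at 2.66 Å (bond order 0.03), C8-C4 at 1.69 Å (0.90).

Where along the stretch is the top? In the calculation, the transition state lies at 49% of the stretch of the path in which the bonds change. On that placement, the blind forecast that the transition state would be central holds: judged by how far the bond changes have come, the transition state is central. And how do the two sigma bonds compare there? The bond orders say that at the transition state, C8-C4 is further along than C2-C5. Each bond also has a midpoint of its own: C8-C4 reaches half of its change at 39% of the stretch of the path in which the bonds change, and C2-C5 reaches half of its change at 58% of that stretch. Concerning the sequence, the blind forecast that C8-C4 would change before C2-C5 along the path has the numbers leaning its way: they put C8-C4 ahead, though not by enough on every measure for a firm call.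

How high is the top? The path's own summit corresponds to a barrier in electronic energy above the minimum at the reactant end of the path at B3LYP-D3(BJ)/def2-SVP in the gas phase that comes to 40.0 kcal/mol. Right beside it belongs the second level, which yields a barrier in electronic energy above the minimum at the reactant end of the path at ωB97M-V/def2-TZVP//B3LYP-D3(BJ)/def2-SVP in the gas phase that comes to 47.6 kcal/mol. The blind forecast of 37.0 kcal/mol for the barrier in electronic energy above the minimum at the reactant end of the path at B3LYP-D3(BJ)/def2-SVP in the gas phase was 3.0 kcal/mol too low.

Does anything interrupt the way across? The blind forecast that the path would run in one stage holds: the path runs in one stage.

Finally, look at the same two bonds at the product end of the stretch, where the methyl-bearing carbon and the acetate-bearing carbon are the pair to watch: at 97% of the stretch of the path in which the bonds change the electronic energy at B3LYP-D3(BJ)/def2-SVP in the gas phase is 20.7 kcal/mol above the minimum at the reactant end of the path, with C2-C5 at 1.70 Å (bond order 0.87), C8-C4 at 2.74 Å (0.02).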